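Start with what the forecaster could see and what stayed hidden from it. The forecaster could see the drawn structures and the bonds that change, but it could see no number of the calculation. You are now in the same seat, so take a good look at the step as drawn: `CC[N+:7](=[CH2:3])[O-:9].CN(C)/[CH:5]=[CH:8]/C#N>>CC[N:7]1[CH2:3][C@@H:8](C#N)[C@H:5](N(C)C)[O:9]1`.

As drawn, from left to right, this step is a 1,3-dipolar cycloaddition of a nitrone to an alkene.

Partner A is `[CH2:3]=[N+:7]([O-:9])CC`, which bears C3, N7 and O9, and partner B is `CN(C)/[CH:5]=[CH:8]/C#N`, which bears C5 and C8.

Now read the labels with me. In partner A, a double bond joins the methylene end C3 to N7. N7 carries a positive formal charge and the ethyl group, and O9 on N7 carries a negative one. In partner B, a double bond joins C5 to C8, with the dimethylamino group on C5 and the cyano group on C8. Two bonds form, C3-C8 and O9-C5, and the product holds a ring of five atoms: N7, C3, C8, C5 and O9. C3-N7 drops to a single bond, and C8-C5 drops to a single bond too.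

What would you reason from this with no computer at hand? The forecaster reasoned that the two groups on partner B should make C8 its nucleophilic end and C5 its electrophilic end. It reasoned that C3 should be electrophilic and O9 nucleophilic, so that the pairing of C3 with C8 and O9 with C5 should suit both partners. The forecaster inferred that C3-C8 should be clearly the shorter forming bond at the transition state. It expected O9-C5 to be appreciably longer. And the climb? The forecaster argued that the polarity match should help the electronic barrier. It thought that bringing two molecules together should add a free-energy cost. It also thought that partner B should give up some of its own conjugation on the way. From these terms it guessed one figure for the barrier. The forecaster concluded that the transition state should be early, since one bond should still be long and the ring should still be open.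

What does the calculation find? The path runs in one stage. Its saddle point carries a single imaginary frequency of 405i cm-1. Watch the atoms in that mode: of the stretching of the two forming bonds in the imaginary mode, C3-C8 makes up 67%.

Take the new bonds one at a time, beginning with the carbon-carbon bond. The optimised structure has C3-C8 measuring 2.09 Å at the transition state. The forecast of 2.12 Å for C3-C8 came out 0.03 Å too long, which counts as a hit.

What about the carbon-oxygen bond? The same structure shows O9-C5 measuring 2.08 Å. The forecast of 2.52 Å for O9-C5 came out 0.44 Å too long.

For scale, look at the finished ring, with C3-C8 measuring 1.56 Å at the product end of the path and O9-C5 measuring 1.46 Å.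

Lengths are one way to look at a saddle point, and here is a second way. The bond orders are of Wiberg's kind, in the IAO basis and the charges are IAO charges, at B3LYP-D3(BJ)/def2-SVP. Back at the saddle point, the new bonds show a C3-C8 bond order of 0.44 at the transition state and an O9-C5 bond order of 0.35. Three bonds already present in the partners stand at a C3-N7 bond order of 1.36, a C8-C5 bond order of 1.26 and an N7-O9 bond order of 1.14. Now place the new bonds on the scale from start to finish: C3-C8 stands at 46% of its change in bond order, and O9-C5 stands at 39% of its change in bond order. On average the two forming bonds stand at 43% of their change in bond order, and the calculation reports a synchronicity of 0.92 at the transition state. So where on the path does the saddle point stand? The blind forecast that the transition state would be early does not hold: the saddle point is central.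

That leaves the energy, and you need the setting before you read any figure. The setting, unless another is named: free energy (low modes after Grimme, 1 M), ωB97M-V/def2-TZVP//B3LYP-D3(BJ)/def2-SVP, the gas phase, with a barrier measured from the separated molecules. What does it cost to bend each molecule into its saddle-point shape? The electronic distortion energy of partner B at B3LYP-D3(BJ)/def2-SVP in the gas phase, 13.1 kcal/mol, is smaller than that of partner A, 20.6 kcal/mol. Against those costs stands an electronic interaction energy of -27.2 kcal/mol between the two distorted partners at the transition state at B3LYP-D3(BJ)/def2-SVP in the gas phase. For the step from end to end, the calculation returns a reaction energy that comes to -12.0 kcal/mol between the separate, relaxed molecules of the two sides, in free energy (low modes after Grimme, 1 M) at ωB97M-V/def2-TZVP//B3LYP-D3(BJ)/def2-SVP in the gas phase.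

How high is the climb? One view of it comes as a barrier that comes to 6.4 kcal/mol above the separated molecules, in electronic energy at B3LYP-D3(BJ)/def2-SVP in the gas phase. The last number of the case is a barrier that comes to 23.6 kcal/mol above the separated molecules, in free energy (low modes after Grimme, 1 M) at ωB97M-V/def2-TZVP//B3LYP-D3(BJ)/def2-SVP in the gas phase. The blind forecast of 24.0 kcal/mol for the barrier in free energy (low modes after Grimme, 1 M) above the separated molecules at ωB97M-V/def2-TZVP//B3LYP-D3(BJ)/def2-SVP in the gas phase came out 0.4 kcal/mol too high, which counts as a hit.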